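The forecaster thought first of a ring closure: an open chain of four carbons would fold until its two ends meet. The drawn structures carry that reading. In `C/[CH:1]=[CH:8]\[C:9](N)=[C:5](N)N` the chain runs C1, C8, C9, C5. C1 bears a methyl group, C9 one amino group and C5 two amino groups. In `C[CH:1]1[C:5](N)(N)[C:9](N)=[CH:8]1` these four carbons make up a four-membered ring. C5-C1 forms. C5-C9 drops to a single bond, C9-C8 rises to a double bond, and C8-C1 drops to a single bond.

The forecaster reasoned that the amino groups would push their lone pairs into the double bonds, and that this should make it cheaper to bend C5 toward its new partner. The forecaster argued that a small ring costs energy and that the closure would give up the conjugation of the open chain. It reasoned that the step should therefore cost energy overall, and it expected a high barrier that the amino groups would trim only somewhat. The forecaster inferred that a product less stable than the open chain should put the transition state late. It expected the new bond to be fairly short there, and it thought the amino groups would stretch that distance a little.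

Now to what the calculation gives, geometry first. At the saddle point it finds a C5-C1 distance of 2.26 Å at the transition state, against a C5-C1 distance of 1.59 Å at the product end of the path. The path runs in one stage. A word on terms: by bond order is meant the Wiberg bond order in the IAO basis, by charge the IAO charge, at B3LYP-D3(BJ)/def2-SVP. The calculation gives C5-C1 with a bond order of 0.43 at the transition state, and C5-C1 has covered 44% of the way to its product bond order. Around the ring it gives C5-C9 with a bond order of 1.16, C9-C8 with a bond order of 1.52 and C8-C1 with a bond order of 1.31. The charges on the two ends can be followed as well. The calculation puts 0.22 e on C5 at the reactant end of the path and -0.17 e on C1. At the saddle point it puts 0.21 e on C5 at the transition state and -0.18 e on C1.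

That leaves the question of how high the climb is. For the energies, barriers are counted from the minimum at the reactant end of the path; unless something else is named they are given in electronic energy, in the gas phase, at M06-2X/def2-TZVP//B3LYP-D3(BJ)/def2-SVP. The calculation gives a 47.8 kcal/mol barrier in electronic energy above the minimum at the reactant end of the path at M06-2X/def2-TZVP//B3LYP-D3(BJ)/def2-SVP in the gas phase. For the whole step it gives a reaction energy of 11.2 kcal/mol in electronic energy between the minima at the two ends of the path at M06-2X/def2-TZVP//B3LYP-D3(BJ)/def2-SVP in the gas phase.

The guesses can now be taken one by one. On the height of the climb, the blind forecast of 37.0 kcal/mol for the barrier in electronic energy above the minimum at the reactant end of the path at M06-2X/def2-TZVP//B3LYP-D3(BJ)/def2-SVP in the gas phase came out 10.8 kcal/mol too low. On where the saddle point lies along the path, the blind forecast that the transition state would be late does not hold: the transition state is central. On the distance between the two chain ends, the blind forecast of 2.18 Å for C5-C1 at the transition state came out 0.08 Å too short, which counts as a hit.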